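`c1cc(c(cc1Cl)Cl)Cn1n[c:3]([NH:1][C:2]([c:6]2c(nns2)C)=[O:5])c2c1cccc2`

Start with the rings. On one side you have a five-membered ring holding a sulfur and two adjacent nitrogens, the thiadiazole, with a methyl group on the carbon beside C6. On the other side lies an indazole, a five-membered ring with two nitrogens fused to a benzene ring, and one of those nitrogens carries a methylene linked to a second benzene ring with two chlorines. The carbonyl carbon C2 joins C6 of the thiadiazole, and the amide nitrogen N1 joins C3 of the indazole. Here is the whole molecule: `c1cc(c(cc1Cl)Cl)Cn1n[c:3]([NH:1][C:2]([c:6]2c(nns2)C)=[O:5])c2c1cccc2`

Which motion do you read off it? The motion is a turn about the bond from carbon to nitrogen in an N-aryl amide. The axis is C2-N1, with O5 and C6 on its carbon end and H1 and C3 on its nitrogen end. Energies and structures were taken from OrbMol v2, which is a neural network potential.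

A forecaster saw the drawing, the type of step and a note on the start, and no number. It reasoned that the lone pair on N1, delocalised into the carbonyl, gave C2-N1 partial double-bond character, and that losing this resonance on twisting set most of the barrier. It took the start for the usual favoured arrangement, with the indazole on the oxygen side, helped a little by a weak contact between O5 and a hydrogen of the fused benzene and perhaps by an attraction between sulfur and oxygen. N1 also shared its lone pair with the electron-poor indazole, the forecaster argued, and this weakened the amide resonance and took the barrier below that of a simple secondary amide. The electron-withdrawing thiadiazole pushed the other way a little, while the methyl beside C6 crowded the end state but mattered less at a saddle near perpendicular. It treated the distant dichlorobenzyl group as a spectator. Finally it committed to a figure for the barrier and pictured N1 pyramidalising at the saddle as the axis stretched.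

Now put the forecast to the test. Gas-phase electronic energy is meant, measured from the starting minimum. The molecule makes a climb of 11.8 kcal/mol to the saddle point. One initial conformer stands behind the barrier. The guess for the barrier, 17.0 kcal/mol, came out 5.2 kcal/mol too high. OrbMol v2 aims to copy ωB97M-V with def2-TZVPD. Where does the path finish? The end lies at 0.7 kcal/mol against the start, which counts as level. At the outset C3 stands on the side of O5, and at the finish H1 does.

What does the axis do? C2-N1 passes from 1.37 Å at the outset to 1.45 Å at the top and to 1.37 Å at the finish. On the axis at the transition state the forecaster said 1.43 Å, which is 0.02 Å too short. What happens at N1? The sum of the three bond angles at N1 is 357° at the outset, about 330° at the top and 359° at the finish. How do its two groups stand? At the top both groups on N1 lean toward O5, one on each face of the carbonyl plane. The dihedral angle O5-C2-N1-H1 is about 165° at the outset, 58° at the top and about 5° at the finish. At the top the torsion O5-C2-N1-C3 comes to -63°; it is about 5° at the outset and about -165° at the finish. What of the carbonyl? C2-O5 is 1.21 Å at the outset, 1.20 Å at the top and 1.21 Å at the finish. C2-C6 stands at 1.47 Å at the top, against 1.49 Å at the outset and 1.49 Å at the finish. Does anything else move? C6-C2 turns as well on the way. A turn about N1-C3 comes with the motion. Only one of the two paths over the top was computed.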